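Start from the groups around the reacting atoms in `CC(C)(c1ccc(Cl)cc1)[C:3]#[CH:1].Cl[B:2](Cl)[Cl:8]>>CC(C)(c1ccc(Cl)cc1)/[C:3](=[CH:1]/[B:2](Cl)Cl)[Cl:8]`. C1 is the terminal alkyne carbon and carries one hydrogen, which stays on it. C3 is the internal alkyne carbon, and its neighbour is a quaternary carbon with two methyl groups and a para-chlorophenyl ring on it. B2 carries three chlorines, and Cl8 is one of those three. On the right-hand side B2 sits on C1 and keeps two chlorines, while Cl8 sits on C3. Reading the bonds off the drawing: C1-B2 forms, C3-Cl8 forms, and B2-Cl8 breaks. C1-C3 is drawn triple on the left and double on the right. The aryl ring and its chlorine stand outside the reacting atoms. As drawn, from left to right, this step is a haloboration of an alkyne, boron and the halogen adding to one side over four centres.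

The saddle point and the minima on both sides were optimised at B3LYP-D3(BJ)/def2-SVP in gas phase, and every other level here is a single point on those structures. Open questions for these notes: how high is the barrier at the geometry's own level? What does each other level give for this same saddle point? What happens to the reaction energy from level to level? And how far from the geometry's own level does each barrier land?

What follows is electronic energy at B3LYP-D3(BJ)/def2-SVP in the gas phase, with each barrier counted from the separated molecules, wherever nothing else is named. For the saddle point itself the calculation gives a barrier of 5.1 kcal/mol above the separated molecules, in electronic energy at B3LYP-D3(BJ)/def2-SVP in the gas phase.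

Now the single points on those structures. The opening one has a barrier of 13.1 kcal/mol above the separated molecules, in electronic energy at B3LYP/6-31G(d)//B3LYP-D3(BJ)/def2-SVP in the gas phase. Keeping the basis set of that single point, the next one has a barrier of 3.7 kcal/mol above the separated molecules, in electronic energy at B3LYP-D3(BJ)/6-31G(d)//B3LYP-D3(BJ)/def2-SVP in the gas phase. With another functional and another basis set, the last one has a barrier of 9.6 kcal/mol above the separated molecules, in electronic energy at ωB97X-D/6-311+G(d,p)//B3LYP-D3(BJ)/def2-SVP in the gas phase.

Now the reaction energies, taken in the same sequence. The geometry's own level has a -24.1 kcal/mol reaction energy between the separate, relaxed molecules of the two sides, in electronic energy at B3LYP-D3(BJ)/def2-SVP in the gas phase. The opening single point has a -16.8 kcal/mol reaction energy between the separate, relaxed molecules of the two sides, in electronic energy at B3LYP/6-31G(d)//B3LYP-D3(BJ)/def2-SVP in the gas phase. The next entry is a -25.3 kcal/mol reaction energy between the separate, relaxed molecules of the two sides, in electronic energy at B3LYP-D3(BJ)/6-31G(d)//B3LYP-D3(BJ)/def2-SVP in the gas phase. The last entry is a -20.6 kcal/mol reaction energy between the separate, relaxed molecules of the two sides, in electronic energy at ωB97X-D/6-311+G(d,p)//B3LYP-D3(BJ)/def2-SVP in the gas phase.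

Back to the saddle point, and to the distance of each barrier from the geometry's own level, in the same sequence again. For the opening single point, going from B3LYP-D3(BJ)/def2-SVP to B3LYP/6-31G(d)//B3LYP-D3(BJ)/def2-SVP, in electronic energy in the gas phase, raises the barrier, counted from the separated molecules, by 8.0 kcal/mol. For the next one, going from B3LYP-D3(BJ)/def2-SVP to B3LYP-D3(BJ)/6-31G(d)//B3LYP-D3(BJ)/def2-SVP, in electronic energy in the gas phase, lowers the barrier, counted from the separated molecules, by 1.4 kcal/mol. And for the last one, going from B3LYP-D3(BJ)/def2-SVP to ωB97X-D/6-311+G(d,p)//B3LYP-D3(BJ)/def2-SVP, in electronic energy in the gas phase, raises the barrier, counted from the separated molecules, by 4.5 kcal/mol.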